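What is the barrier of the step `C[C@@H:5]1[CH:6]=[C:2](c2ncco2)[CH2:4][C:9]1=[O:1]>>C/[CH:5]=[CH:6]/[C:2](c1ncco1)=[CH2:4].[C-:9]#[O+:1]`, and which numbers can stand for it?

The reactant `C[C@@H:5]1[CH:6]=[C:2](c2ncco2)[CH2:4][C:9]1=[O:1]` is a five-membered cyclic ketone. Its carbonyl carbon C9 is bonded to C4, a methylene carbon, and to C5, which carries a methyl group. C5 is also bonded to C6, and C6 is doubly bonded to C2, which carries the oxazole ring and is bonded to C4. C5-C9 and C4-C9 break. C5-C6 and C2-C4 each rise to a double bond, and C6-C2 drops to a single bond. C9 leaves with O1 as `[C-]#[O+]`, and the rest of the ring opens to the diene `C=C(/C=C/C)c1ncco1`.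

The step drawn here, read from left to right, is a cheletropic loss of carbon monoxide from a cyclic ketone to a diene.

The forecaster reasoned that two strong carbon-carbon single bonds must be stretched far before the gain of the diene and the carbon-oxygen triple bond is felt. The forecaster expected the oxazole ring and the methyl group to stabilise the product and to shave the barrier through conjugation developing in a product-like transition state. The forecaster reasoned that loss of the ring and the new carbon-oxygen triple bond would be balanced against two broken carbon-carbon sigma bonds and the lost ring carbonyl. It expected an uphill reaction with the extended conjugation of the diene easing the cost.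

From here on, energies are given in electronic energy at ωB97M-V/def2-TZVP//B3LYP-D3(BJ)/def2-SVP in the gas phase, unless something else is named, and a barrier is counted from the reactant at its lowest located minimum. The calculation assigns the step a 54.3 kcal/mol barrier in electronic energy above the reactant at its lowest located minimum at ωB97M-V/def2-TZVP//B3LYP-D3(BJ)/def2-SVP in the gas phase. The blind forecast of 43.0 kcal/mol for the barrier in electronic energy above the reactant at its lowest located minimum at ωB97M-V/def2-TZVP//B3LYP-D3(BJ)/def2-SVP in the gas phase came out 11.3 kcal/mol too low.

The same saddle point can be quoted in other kinds of energy. Next in line is a 51.6 kcal/mol barrier in electronic energy with zero-point energy above the reactant at its lowest located minimum at ωB97M-V/def2-TZVP//B3LYP-D3(BJ)/def2-SVP in the gas phase. Going from electronic energy to electronic energy with zero-point energy at B3LYP-D3(BJ)/def2-SVP in the gas phase lowers the barrier, counted from the reactant at its lowest located minimum, by 2.7 kcal/mol.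

The enthalpy of activation is the difference in enthalpy between the transition state and the reactant, with zero-point and thermal energy included in both.

The step then shows a 52.2 kcal/mol barrier in enthalpy above the reactant at its lowest located minimum at ωB97M-V/def2-TZVP//B3LYP-D3(BJ)/def2-SVP in the gas phase. Going from electronic energy to enthalpy at B3LYP-D3(BJ)/def2-SVP in the gas phase lowers the barrier, counted from the reactant at its lowest located minimum, by 2.1 kcal/mol.

Then comes a 50.5 kcal/mol barrier in free energy (harmonic, 1 atm) above the reactant at its lowest located minimum at ωB97M-V/def2-TZVP//B3LYP-D3(BJ)/def2-SVP in the gas phase, beside a 50.5 kcal/mol barrier in free energy (harmonic, 1 M) above the reactant at its lowest located minimum at ωB97M-V/def2-TZVP//B3LYP-D3(BJ)/def2-SVP in the gas phase. Going from electronic energy to free energy (harmonic, 1 atm) at B3LYP-D3(BJ)/def2-SVP in the gas phase lowers the barrier, counted from the reactant at its lowest located minimum, by 3.8 kcal/mol.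

The treatment of the soft vibrations is the next choice. It brings a 50.9 kcal/mol barrier in free energy (low modes after Grimme, 1 atm) above the reactant at its lowest located minimum at ωB97M-V/def2-TZVP//B3LYP-D3(BJ)/def2-SVP in the gas phase, and the change of standard state brings a 50.9 kcal/mol barrier in free energy (low modes after Grimme, 1 M) above the reactant at its lowest located minimum at ωB97M-V/def2-TZVP//B3LYP-D3(BJ)/def2-SVP in the gas phase. Going from electronic energy to free energy (low modes after Grimme, 1 atm) at B3LYP-D3(BJ)/def2-SVP in the gas phase lowers the barrier, counted from the reactant at its lowest located minimum, by 3.4 kcal/mol.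

The geometries can also stay as they are while the method changes. The barrier in electronic energy above the reactant at its lowest located minimum in the gas phase, always with the saddle point and the minima on both sides as optimised at B3LYP-D3(BJ)/def2-SVP, comes to 51.4 kcal/mol at B3LYP-D3(BJ)/def2-SVP, 51.8 kcal/mol at M06-2X/def2-TZVP, 56.4 kcal/mol at ωB97X-D/6-311+G(d,p) and 54.3 kcal/mol at ωB97M-V/def2-TZVP. In electronic energy in the gas phase, the change from B3LYP-D3(BJ)/def2-SVP to M06-2X/def2-TZVP//B3LYP-D3(BJ)/def2-SVP moves the barrier, counted from the reactant at its lowest located minimum, by 0.5 kcal/mol, which counts as about the same. In electronic energy in the gas phase, the change from B3LYP-D3(BJ)/def2-SVP to ωB97X-D/6-311+G(d,p)//B3LYP-D3(BJ)/def2-SVP raises the barrier, counted from the reactant at its lowest located minimum, by 5.0 kcal/mol.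

What remains is where the step leads. The path ends with a reaction energy in electronic energy between the minima at the two ends of the path at B3LYP-D3(BJ)/def2-SVP in the gas phase that comes to 27.4 kcal/mol. Beside it stands a reaction energy in electronic energy between the minima at the two ends of the path at ωB97M-V/def2-TZVP//B3LYP-D3(BJ)/def2-SVP in the gas phase that comes to 23.2 kcal/mol. A third figure is a reaction energy in electronic energy between the separate, relaxed molecules of the two sides at ωB97M-V/def2-TZVP//B3LYP-D3(BJ)/def2-SVP in the gas phase that comes to 25.9 kcal/mol. The blind forecast of 12.0 kcal/mol for the reaction energy in electronic energy between the separate, relaxed molecules of the two sides at ωB97M-V/def2-TZVP//B3LYP-D3(BJ)/def2-SVP in the gas phase came out 13.9 kcal/mol too low.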